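Student: How does this open chain of four carbons close to a four-membered ring, and where along the way does the energy peak?

Let us begin with what sits on the reacting atoms. The reactant is `C/[C:1](O)=[C:6](N)/[CH:5]=[CH:4]/N`. C1 carries a methyl group and a hydroxy group and is drawn with a double bond to C6. C6 bears an amino group and is joined by a single bond to C5. C5 carries only hydrogen and is drawn with a double bond to C4, the other end of the chain, which holds the second amino group. The product is `C[C:1]1(O)[CH:4](N)[CH:5]=[C:6]1N`, a ring of four carbons as drawn.

Now compare the two drawings bond by bond. C1-C4 forms, and this is the only new bond. C1-C6 drops to a single bond. C6-C5 rises to a double bond. C5-C4 drops to a single bond. None of the bonds drawn in the chain breaks, so the whole change is a shift of the double bonds plus one ring closure.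

What would somebody say who had only these drawings? The forecaster reasoned that closing the ring trades two double bonds for one double bond and one ring bond, and it reasoned that this direction should therefore cost energy. The forecaster thought that the amino and hydroxy groups steady the open chain by conjugation, and it thought that the product gives part of this up once C1 and C4 become saturated. From that the forecaster concluded that the substituents would not ease the climb. The forecaster argued that a closure costing energy should have its transition state late on the path. The forecaster pictured the motion as a single twist joined to the bond formation, so it expected a path in one stage.

Now we walk the path itself. Two conventions come with it: what follows is electronic energy at B3LYP-D3(BJ)/def2-SVP in the gas phase wherever nothing else is named, with each barrier counted from the minimum at the reactant end of the path, and the bond orders are of Wiberg's kind, in the IAO basis.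

Look at the two chain ends where the stretch opens: 2% into the stretch of the path in which the bonds change, the electronic energy at B3LYP-D3(BJ)/def2-SVP in the gas phase stands at 24.0 kcal/mol above the minimum at the reactant end of the path; C1-C4 is 2.61 Å long (bond order 0.10).

The next thing to ask is where the top of the path lies, and the transition state comes at 49% of the stretch of the path in which the bonds change. The molecule there has its reacting atoms in a ring of four atoms. For the new bond, C1-C4 is half changed at 51% of that stretch.

How high is that top? The path reaches a barrier in electronic energy above the minimum at the reactant end of the path at B3LYP-D3(BJ)/def2-SVP in the gas phase that comes to 37.9 kcal/mol. An energy at a second level on the same geometries yields a barrier in electronic energy above the minimum at the reactant end of the path at ωB97M-V/def2-TZVP//B3LYP-D3(BJ)/def2-SVP in the gas phase that comes to 38.5 kcal/mol.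

Then look at the same pair of atoms at the product end of the stretch: 99% into the stretch of the path in which the bonds change, the electronic energy at B3LYP-D3(BJ)/def2-SVP in the gas phase stands at 20.5 kcal/mol above the minimum at the reactant end of the path; C1-C4 is 1.69 Å long (bond order 0.85).

What remains is the account of the forecast. On the height of the climb, the blind forecast of 40.0 kcal/mol for the barrier in electronic energy above the minimum at the reactant end of the path at B3LYP-D3(BJ)/def2-SVP in the gas phase came out 2.1 kcal/mol too high. Regarding the place of the top, the blind forecast that the transition state would be late does not hold: judged by how far the bond changes have come, the transition state is central. The forecast that the path would run in one stage holds: the path runs in one stage.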